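`C1C[N+:5]([O-:8])=[CH:2]C1.C[C:1](C)=[S:4]`

The ring in which the bonds change has five atoms, C2, N5, O8, C1 and S4, and the reaction as drawn is `C1C[N+:5]([O-:8])=[CH:2]C1.C[C:1](C)=[S:4]>>C[C:1]1(C)[O:8][N:5]2CCC[C@@H:2]2[S:4]1`. The step drawn here, read from left to right, is a 1,3-dipolar cycloaddition of a nitrone to a thiocarbonyl group. Partner A is `[O-:8][N+:5]1=[CH:2]CCC1`, which bears C2, N5 and O8, and partner B is `C[C:1](C)=[S:4]`, which bears C1 and S4. In partner A, C2 carries one hydrogen and a double bond to N5, which bears a formal positive charge; O8, on N5, bears a formal negative charge, and three methylene groups link C2 back to N5. In partner B, C1 carries two methyl groups and a double bond to S4. Two bonds form, C2-S4 and O8-C1. C2-N5 drops to a single bond, and S4-C1 drops to a single bond. O8-N5 is drawn single on both sides of the arrow.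

How long are the new bonds at the saddle point? The optimised structure has C2-S4 at 2.54 Å and O8-C1 at 1.95 Å at the transition state. For comparison, the path ends with C2-S4 measuring 1.88 Å at the product end of the path and O8-C1 measuring 1.46 Å. Charges are IAO charges and bond orders are Wiberg bond orders in the IAO basis, at B3LYP-D3(BJ)/def2-SVP. How far has each new bond come? C2-S4 stands at 35% of its change in bond order at the transition state, and O8-C1 stands at 46% of its change in bond order. The same structure has a synchronicity of 0.85 at the transition state. And the bonds already present in the partners? They show a bond order of 1.43 for C2-N5 at the transition state, a bond order of 1.40 for S4-C1 and a bond order of 1.18 for O8-N5. Where does this point lie between the two ends of the path? The saddle point is central.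

Which partner gives electrons? Partner A has given up 0.15 e of charge at the transition state, and partner B has taken up 0.15 e of charge at the transition state. The charges on the oxygen run from -0.53 e on O8 at the reactant end of the path to -0.41 e on O8 at the transition state. Those on the sulfur run from -0.13 e on S4 at the reactant end of the path to -0.25 e on S4 at the transition state. The frontier orbitals of the two molecules offer two possible pairings, and the gap from the HOMO of partner A to the LUMO of partner B at B3LYP-D3(BJ)/def2-SVP, 3.9 eV, is smaller than the gap from the HOMO of partner B to the LUMO of partner A at B3LYP-D3(BJ)/def2-SVP, 5.4 eV.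

What does it cost to bend each partner into its shape at the saddle point, and how high is the climb? Unless something else is named, an energy here is a free energy (harmonic, 1 atm) at ωB97M-V/def2-TZVP on geometries from B3LYP-D3(BJ)/def2-SVP in the gas phase, and a barrier is counted from the separated molecules. For the bending, the electronic distortion energy of partner A at B3LYP-D3(BJ)/def2-SVP in the gas phase, 8.9 kcal/mol, and that of partner B, 9.7 kcal/mol, are about the same. Set against this cost, the calculation finds an electronic interaction energy of -26.8 kcal/mol between the two distorted partners at the transition state at B3LYP-D3(BJ)/def2-SVP in the gas phase. The climb itself comes out as a barrier of 10.2 kcal/mol in free energy (harmonic, 1 atm) above the separated molecules at ωB97M-V/def2-TZVP//B3LYP-D3(BJ)/def2-SVP in the gas phase. Where does the step end? The computed path closes with a reaction energy of -13.1 kcal/mol in free energy (harmonic, 1 atm) between the separate, relaxed molecules of the two sides at ωB97M-V/def2-TZVP//B3LYP-D3(BJ)/def2-SVP in the gas phase.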